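Start with the two molecules and their frontier orbitals: partner A is `C[N:9]=[C:1]=[N:5]CC(=O)OC`, which bears C1, N5 and N9, and partner B is `[O:2]=[CH:10][OH:6]`, which bears O2, H6, O6 and C10. For partner A the calculation places the HOMO of partner A at -6.6 eV at B3LYP-D3(BJ)/def2-SVP and the LUMO of partner A at -0.1 eV at B3LYP-D3(BJ)/def2-SVP. Partner B has the HOMO of partner B at -8.0 eV at B3LYP-D3(BJ)/def2-SVP and the LUMO of partner B at -0.1 eV at B3LYP-D3(BJ)/def2-SVP. Which pairing of a filled orbital with an empty one lies closer? Across the two partners, the gap from the HOMO of partner B to the LUMO of partner A at B3LYP-D3(BJ)/def2-SVP, 7.9 eV, is larger than the gap from the HOMO of partner A to the LUMO of partner B at B3LYP-D3(BJ)/def2-SVP, 6.5 eV.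

What do these two molecules do to each other? The reaction as drawn is `COC(=O)C[N:5]=[C:1]=[N:9]C.[O:2]=[CH:10][OH:6]>>COC(=O)C[NH:5]/[C:1](=[N:9]/C)[O:2][CH:10]=[O:6]`. As drawn, from left to right, this step is an addition of a carboxylic acid to a carbodiimide over a ring of six, giving the O-acylisourea.

Now the structures. C1 stands between N5 and N9 and carries a double bond to each. N5 bears a methylene that leads to the ester group, and N9 bears a methyl group. In partner B, C10 carries a hydrogen, a double bond to O2 and a single bond to O6, and O6 holds H6.

Which bonds have to change? As drawn, N5-H6 forms, C1-O2 forms and O6-H6 breaks. N5-C1 drops to a single bond, O2-C10 drops to a single bond and C10-O6 rises to a double bond.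

By bond order is meant the Wiberg bond order in the IAO basis, by charge the IAO charge, at B3LYP-D3(BJ)/def2-SVP. With that settled, the open matter is the timing: does H6 travel ahead of the new carbon-oxygen bond, or with it?

The calculation locates a saddle point with a single imaginary frequency of 502i cm-1. Its structure has lengths of 1.15 Å for N5-H6 and 2.10 Å for C1-O2 and 1.37 Å for O6-H6 at the transition state. The minima on either side have O6-H6 measuring 1.00 Å at the reactant end of the path, N5-H6 measuring 1.02 Å at the product end of the path and C1-O2 measuring 1.41 Å.

What do the bond orders say of the two new bonds? Here the bond order of C1-O2 at the transition state, 0.23, is smaller than that of N5-H6, 0.57. How far has each bond come on its own scale? N5-H6 has made 61% of its change in bond order at the transition state. On the oxygen side of H6, O6-H6 has made 62% of its change in bond order. For the bond between the partners' heavy atoms, C1-O2 has made 25% of its change in bond order.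

That settles the timing. Along the path O6-H6 changes before C1-O2, and along the path O6-H6 and N5-H6 change together.

Where between reactant and product does this saddle point lie? The three forming and breaking bonds have made 49% of their change in bond order on average at the transition state, and this is a central transition state. Does an intermediate interrupt the way down to the product? The path runs in one stage.

What does it cost to bend each partner into shape? The setting, unless another is named: electronic energy, PBE0-D3(BJ)/def2-SVP//B3LYP-D3(BJ)/def2-SVP, the gas phase, with a barrier measured from the complex of the two partners. For the bending itself, the electronic distortion energy of partner A at B3LYP-D3(BJ)/def2-SVP in the gas phase, 14.8 kcal/mol, is smaller than that of partner B, 42.5 kcal/mol. Against that cost stands an electronic interaction energy of -56.1 kcal/mol between the two distorted partners at the transition state at B3LYP-D3(BJ)/def2-SVP in the gas phase.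

How high is the climb from the complex? The calculation gives a 15.0 kcal/mol barrier at PBE0-D3(BJ)/def2-SVP//B3LYP-D3(BJ)/def2-SVP in the gas phase, in electronic energy, above the complex of the two partners.

And where does the step end? It closes with a -9.8 kcal/mol reaction energy at PBE0-D3(BJ)/def2-SVP//B3LYP-D3(BJ)/def2-SVP in the gas phase, in electronic energy, between the minima at the two ends of the path.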